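`C[Si](C)(C)[C:2]1=[CH:8][CH2:4][S:1](=O)(=O)[CH2:9]1>>C[Si](C)(C)[C:2]([CH:8]=[CH2:4])=[CH2:9].O=[S:1]=O`

`O=[S:1]1(=O)[CH2:4][CH:8]=[CH:2][CH2:9]1>>O=[S:1]=O.[CH2:4]=[CH:8][CH:2]=[CH2:9]`

The pair shown is made of two reactions of a single class: from left to right as drawn, a cheletropic loss of sulfur dioxide from a 3-sulfolene to a diene each time.

Same in both, left-hand side: one five-membered ring of S1, C4, C8, C2 and C9, with two oxygens on S1 and a double bond between C8 and C2. Same in both, right-hand side: two separate molecules, sulfur dioxide around S1 and an open chain of four carbons running C4, C8, C2, C9.

Bond changes, told once for both members: C4-S1 and C9-S1 break, which takes S1 away from both of its carbons. C4-C8 rises to a double bond, C2-C9 rises to a double bond, and C8-C2 drops to a single bond.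

The one group that changes is on C2. In the trimethylsilyl member that carbon holds the trimethylsilyl group, attached through silicon; in the hydrogen member it holds a hydrogen. On the left-hand side C2 is a ring carbon next to C9, two bonds from S1, and the group therefore sits on an atom whose bonds to C8 and C9 change their order. On the right-hand side the group is on the same carbon, now an inner atom of the chain, bonded to C8 and C9.

Right-hand side less left-hand side, taken between the separate, relaxed molecules of the two sides: that is either member's reaction energy; the four numbers rest on the structures optimised in the gas phase; two reaction energies within 1.0 kcal/mol of each other are too close to call; otherwise the more negative one is named as the lower; only the medium changes; the reaction energies stay electronic and at B3LYP-D3(BJ)/def2-SVP.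

In the gas phase, 10.2 kcal/mol is computed as the reaction energy of the trimethylsilyl member, 6.0 kcal/mol as that of the hydrogen member; the hydrogen member's reaction energy is the lower of the two, by 4.2 kcal/mol.

The reaction energies in a conductor-like polarizable continuum model of acetonitrile are 14.2 kcal/mol (the trimethylsilyl member) and 9.8 kcal/mol (the hydrogen member); the two differ by 4.4 kcal/mol, with the hydrogen member the lower.

The difference, the hydrogen member's reaction energy less the trimethylsilyl member's, is what a formal exchange would cost or give: the hydrogen member's reaction forwards together with the trimethylsilyl member's backwards.

As the medium changes, the trimethylsilyl member's reaction energy shifts by +4.0 kcal/mol, the hydrogen member's by +3.8 kcal/mol; that takes the difference from -4.2 kcal/mol to -4.4 kcal/mol: a change of 0.2 kcal/mol.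

For 365 pairs from 285 reactions of the class, the median shift of a reaction energy is 3.2 kcal/mol in size, the median change of a difference 0.5 kcal/mol; eight in ten differences change by 0.9 kcal/mol or less; a lower member can be named in the gas phase in 269 pairs: in the conductor-like model of acetonitrile the same member is lower in 258, the other in none, and the call is too close in 11; this pair was itself counted.

In the case of one more pair from this class, the difference in the gas phase serves as the estimate in the conductor-like model of acetonitrile, to within 0.9 kcal/mol eight times out of ten; of the 269 ranked pairs the ranking survives in 258; the 0.5 kcal/mol of a difference compares with 3.2 kcal/mol for a reaction energy on its own: at least double; what is measured is the change of medium, not the error of the continuum model.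

This pair's own difference changes by 0.2 kcal/mol between the two settings, within the rule's 0.9 kcal/mol; the hydrogen member stays the lower member, in the gas phase and in the conductor-like model of acetonitrile.

How often such an estimate holds was counted on some computed cases of the class; for further cases it may hold less often.

On the same geometries the more reliable ωB97M-V/def2-TZVP gives gas-phase reaction energies of +20.3 kcal/mol for the trimethylsilyl member and +16.6 kcal/mol for the hydrogen member.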